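Which groups sit on or next to the reacting atoms in `COC(=O)[C:5]1=[C:7](c2ccc(Cl)cc2)[N:8](C)[C:10](=[O:6])[C:2]1=[O:9]>>COC(=O)[C:5](/[C:7](c1ccc(Cl)cc1)=[N:8]/C)=[C:2]=[O:9].[C-:10]#[O+:6]`? The reactant `COC(=O)[C:5]1=[C:7](c2ccc(Cl)cc2)[N:8](C)[C:10](=[O:6])[C:2]1=[O:9]` is a five-membered ring of C5, C7, N8, C10 and C2. C5 carries the methyl ester group. C7, joined to C5 by the one carbon-carbon double bond of the ring, carries a para-chlorophenyl group. N8 carries a methyl group. C10 and C2 are neighbouring carbonyl carbons of the ring: O6 sits on C10, and O9 sits on C2. C10 is an amide carbonyl carbon between N8 and C2, and C2 is a ketone carbonyl carbon between C10 and C5.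

As drawn, from left to right, this step is a loss of carbon monoxide from a pyrrole-2,3-dione to an imidoylketene.

Which bonds of the ring are lost? There are two, and both end at C10: N8-C10 breaks and C10-C2 breaks. C10 leaves the ring with O6 alone, as `[C-]#[O+]`. No bond forms between atoms that stand apart in the reactant.

What changes along the atoms that remain? N8-C7 rises to a double bond. C5-C7 drops to a single bond. C2-C5 rises to a double bond. In the departing fragment, C10-O6 rises to a triple bond.

What is new in the product `C/[N:8]=[C:7](/[C:5](=[C:2]=[O:9])C(=O)OC)c1ccc(Cl)cc1`? The ring is open, and the chain holds an imine at C7 and N8 and a ketene at C5, C2 and O9. C7 bears the para-chlorophenyl group, N8 bears the methyl group, and C5 bears the ester group.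

Both barriers are electronic energies in the gas phase, counted from the reactant at its lowest located minimum, on geometries from B3LYP-D3(BJ)/def2-SVP.

42.7 kcal/mol at M06-2X/def2-TZVP, 42.6 kcal/mol at ωB97M-V/def2-TZVP: this step's barrier moves by -0.1 kcal/mol between the two.

Eight of ten of the 84 steps of its class computed alike show a move between -0.3 kcal/mol and +0.5 kcal/mol, with a median of +0.1 kcal/mol: this step lies inside that span.

A small median move, +0.1 kcal/mol: on a next step of this class computed alike allow for 0.4 kcal/mol around the barrier at M06-2X/def2-TZVP with the median added: so near the sum came to the barrier at ωB97M-V/def2-TZVP in eight of ten or more of these steps.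

This step's own sum, 42.8 kcal/mol, misses its barrier at ωB97M-V/def2-TZVP by 0.2 kcal/mol: within the allowance.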